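Start with what the forecaster could see, and what it could not. It had no energy, no length and no charge from the calculation. What it did have were the two structures, the bonds that change, the level, the medium and the question asked. Meet the molecules: partner A is `C/[N+:3]([O-:4])=[N:5]/C(F)(F)F`, which bears N3, O4 and N5, and partner B is `[CH2:2]=[CH:7]OC`, which bears C2 and C7. In partner A, N3 carries a methyl group and O4, and it is double-bonded to N5, which carries the trifluoromethyl group. In partner B, a methoxy group sits on C7, and C2 is the methylene end. You can read the rest off the drawing. N5-C2 forms and O4-C7 forms, which closes a five-membered ring. N5-N3 drops to a single bond, and C2-C7 drops to a single bond.

What would you make of that? The forecaster reasoned that the methoxy group would push electron density onto C2. It reasoned that the trifluoromethyl group would make N5 the electrophilic end of partner A. The forecaster expected C2 to attack N5 as the main event, and it thought C7 would take on some positive character. The forecaster expected N5-C2 to be the tighter contact at the transition state, and it thought O4-C7 would stay longer. How high should the barrier be? The forecaster reasoned that the nitrogen-nitrogen double bond would be fairly stable. It expected that stability to weigh on the barrier despite the trifluoromethyl group and the partner on offer. And the look of the transition state? The forecaster pictured the tighter contact still beyond its final length and the other only loosely formed. The forecaster concluded that the transition state would be central.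

Now to the computed path. Energies are given in electronic energy at ωB97M-V/def2-TZVP//B3LYP-D3(BJ)/def2-SVP in the gas phase, unless something else is named, and a barrier is counted from the complex of the two partners. Bond orders are Wiberg bond orders in the IAO basis and charges are IAO charges, at B3LYP-D3(BJ)/def2-SVP. The path runs in one stage, and the saddle point carries a single imaginary frequency of 435i cm-1. Which frontier orbitals face each other across the narrower gap? The gap from the HOMO of partner B to the LUMO of partner A at B3LYP-D3(BJ)/def2-SVP, 3.7 eV, is smaller than the gap from the HOMO of partner A to the LUMO of partner B at B3LYP-D3(BJ)/def2-SVP, 9.0 eV. Partner A has taken up 0.20 e of charge at the transition state. What does each partner pay to reach its transition-state shape? The electronic distortion energy of partner B at B3LYP-D3(BJ)/def2-SVP in the gas phase, 11.9 kcal/mol, is smaller than that of partner A, 26.6 kcal/mol. Against that cost stands an electronic interaction energy of -23.4 kcal/mol between the two distorted partners at the transition state at B3LYP-D3(BJ)/def2-SVP in the gas phase.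

How high is the climb? The first figure is a 15.2 kcal/mol barrier in electronic energy above the separated molecules at B3LYP-D3(BJ)/def2-SVP in the gas phase. Next comes a 27.4 kcal/mol barrier in electronic energy above the complex of the two partners at ωB97M-V/def2-TZVP//B3LYP-D3(BJ)/def2-SVP in the gas phase. The blind forecast of 19.0 kcal/mol for the barrier in electronic energy above the complex of the two partners at ωB97M-V/def2-TZVP//B3LYP-D3(BJ)/def2-SVP in the gas phase came out 8.4 kcal/mol too low. The step closes with a reaction energy in electronic energy between the minima at the two ends of the path at ωB97M-V/def2-TZVP//B3LYP-D3(BJ)/def2-SVP in the gas phase that comes to -26.0 kcal/mol.

Go back to the saddle point and take out your ruler. There you find N5-C2 measuring 2.06 Å at the transition state. The forecast of 2.15 Å for N5-C2 came out 0.09 Å too long, which counts as a hit. The other new bond shows O4-C7 measuring 2.11 Å. The forecast of 2.45 Å for O4-C7 came out 0.34 Å too long.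

How far along the path does that put you? The bond order of O4-C7 at the transition state, 0.34, is smaller than that of N5-C2, 0.43. In terms of progress, N5-C2 stands at 44% of its change in bond order at the transition state, and O4-C7 stands at 35% of its change in bond order. On average the two forming bonds stand at 40% of their change in bond order. The three remaining bonds of the ring show an N5-N3 bond order of 1.27, a C2-C7 bond order of 1.41 and an N3-O4 bond order of 1.22. The blind forecast that the transition state would be central does not hold: the transition state is early.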